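Let us put up what the forecaster could see and what not. It had the two drawn structures, `C/[C:9]([CH:3]=[C:4]=N)=[CH:6]/O` and `[H]/N=[C:4]1\[CH:3]=[C:9](C)[CH:6]1O`, the bonds that change, and the method; it had no number from the calculation. On the board the open chain runs from C6, which carries the hydroxyl group, through the methyl-bearing C9 and then C3 to C4, which is doubly bonded to nitrogen. C6-C4 forms, so a ring closes, and the product as drawn is a four-membered carbon ring with the imine nitrogen outside it. C9-C6 drops to a single bond, C9-C3 rises to a double bond, and C3-C4 drops to a single bond.

From these structures the forecaster reasoned that this would be a four-electron electrocyclic closure. It reasoned that C6 would have to rotate until its lobe could reach C4. The forecaster thought the cost should come from giving up the conjugation of the open chain and from building the small ring. It thought the cumulated carbon C4 would be relieved by turning into an ordinary imine carbon. The forecaster, mistaking C6 for the enol's nucleophilic carbon, which is in fact C9, argued that the hydroxyl group would push electrons toward C6 and so help the attack on C4, but that it would also stabilise the open enol. The methyl group was thought to do little beyond encouraging the arrangement needed for closure. On balance it expected a barrier somewhat below that of a plain cyclobutene ring opening. For the saddle point the forecaster pictured a forming bond beyond a normal single bond but with good overlap. It pictured C6 partly rotated and the ring partly made, and so it guessed a central transition state.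

Now we turn to the calculation, and we begin with geometry. At the saddle point the reacting atoms form a ring of four atoms, and the optimised structure has C6-C4 at 2.11 Å at the transition state. On this distance, the forecast of 2.15 Å for C6-C4 came out 0.04 Å too long, which counts as a hit. In the closed ring we find C6-C4 at 1.54 Å at the product end of the path.

How far have the bonds come? A word on definitions: charges are IAO charges and bond orders are Wiberg bond orders in the IAO basis, at B3LYP-D3(BJ)/def2-SVP. The new contact shows a C6-C4 bond order of 0.44 at the transition state, and C6-C4 has covered 44% of the way to its product bond order. Along the old chain we read a C9-C6 bond order of 1.30, a C9-C3 bond order of 1.38 and a C3-C4 bond order of 1.40. As to where the saddle point lies on the path, the blind forecast that the transition state would be central holds: this is a central transition state.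

What remains is the height. For the energies, what follows is electronic energy at ωB97M-V/def2-TZVP on geometries from B3LYP-D3(BJ)/def2-SVP in the gas phase wherever nothing else is named, with each barrier counted from the minimum at the reactant end of the path. The two minima are linked by a reaction energy of -0.8 kcal/mol in electronic energy between the minima at the two ends of the path at ωB97M-V/def2-TZVP//B3LYP-D3(BJ)/def2-SVP in the gas phase. The climb comes out as a barrier of 45.8 kcal/mol in electronic energy above the minimum at the reactant end of the path at ωB97M-V/def2-TZVP//B3LYP-D3(BJ)/def2-SVP in the gas phase. The blind forecast of 28.0 kcal/mol for the barrier in electronic energy above the minimum at the reactant end of the path at ωB97M-V/def2-TZVP//B3LYP-D3(BJ)/def2-SVP in the gas phase came out 17.8 kcal/mol too low.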